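What catches the eye at once in `C[SiH2:2][CH2:6][C@@H:8](c1ccc(C#N)cc1)[F:9]>>C[SiH2:2][F:9].N#Cc1ccc([CH:8]=[CH2:6])cc1` is the pair of neighbours C6 and C8, one bearing the silyl group and the other the fluorine. As drawn, from left to right, this step is a four-centre beta-elimination of a 2-substituted ethylsilane. The silicon carries a methyl group and two hydrogens, C6 is a methylene between silicon and C8, and C8 is a stereocentre bearing hydrogen, fluorine and an aryl ring with a cyano group para to C8. As drawn, Si2-C6 and C8-F9 break, Si2-F9 forms and C6-C8 rises to a double bond. One molecule goes to two, and the stereocentre at C8 is gone in the alkene.

The forecaster reasoned that the silyl group and the fluorine would leave in one concerted event while the silicon captured the fluorine. The forecaster argued that the strength of the new silicon-fluorine bond would more than pay for the bonds lost. It reasoned that conjugation of the new double bond with the aryl ring would stabilise the product further. Polar character was expected as well, with fluorine departing with electron density and C8 taking up partial positive charge. The silicon-carbon bond at C6 was thought to donate into the empty orbital developing at C8. The benzylic position should help carry that positive charge, but the para cyano group should pull density out of the ring and offset part of that help. The forecaster judged the barrier to be higher for this reason than for the unsubstituted aryl analog. A cyclic transition state around silicon should exact a price, though silicon was thought to tolerate expanded coordination reasonably well. From these considerations the forecaster inferred a definite figure for the barrier. The forecaster expected the carbon-fluorine bond to be stretched well beyond its normal length at the transition state. The silicon-carbon bond was thought to break more reluctantly, and it should start out longer, so it should end at the greater length of the two. The forecaster pictured bond breaking and bond making as about equally advanced with the alkene only partly formed, and it concluded that the transition state would lie in the middle of the path.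

Turning to the calculation, unless something else is named, an energy here is an electronic energy at ωB97M-V/def2-TZVP on geometries from B3LYP-D3(BJ)/def2-SVP in the gas phase and a barrier is counted from the reactant at its lowest located minimum. The step as a whole comes out at a reaction energy of -16.6 kcal/mol at ωB97M-V/def2-TZVP//B3LYP-D3(BJ)/def2-SVP in the gas phase, in electronic energy, between the separate, relaxed molecules of the two sides. Next comes the climb itself: on the geometries optimised at B3LYP-D3(BJ)/def2-SVP, the saddle point's and those of the minima on both sides, the barrier in electronic energy above the reactant at its lowest located minimum in the gas phase comes to 35.4 kcal/mol at B3LYP-D3(BJ)/def2-SVP, 40.3 kcal/mol at M06-2X/6-311+G(d,p), 34.2 kcal/mol at PBE0-D3(BJ)/def2-TZVP, 36.5 kcal/mol at ωB97X-D/def2-TZVP and 34.1 kcal/mol at ωB97M-V/def2-TZVP. The blind forecast of 37.0 kcal/mol for the barrier in electronic energy above the reactant at its lowest located minimum at ωB97M-V/def2-TZVP//B3LYP-D3(BJ)/def2-SVP in the gas phase turned out 2.9 kcal/mol too high.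

The geometry of the saddle point comes next, beginning with the carbon-fluorine bond, which starts from C8-F9 at 1.39 Å at the reactant end of the path and stands at C8-F9 at 1.87 Å at the transition state. The forecast of 1.95 Å for C8-F9 turned out 0.08 Å too long, which counts as a hit. The silicon-carbon bond starts from Si2-C6 at 1.91 Å at the reactant end of the path and stands at Si2-C6 at 2.10 Å at the transition state. The forecast of 2.15 Å for Si2-C6 turned out 0.05 Å too long, which counts as a hit. The bond being made has Si2-F9 at 1.90 Å, on its way to Si2-F9 at 1.64 Å at the product end of the path.

How far each bond has come needs a measure of its own, and here the bond orders are of Wiberg's kind, in the IAO basis and the charges are IAO charges, at B3LYP-D3(BJ)/def2-SVP. The structure has a bond order of 0.36 for Si2-F9 at the transition state, a bond order of 0.56 for Si2-C6 and a bond order of 0.33 for C8-F9. The bond between the two carbons shows a bond order of 1.28 for C6-C8. Of the two bonds that break, the bond order of C8-F9 at the transition state, 0.33, is smaller than that of Si2-C6, 0.56. Share by share, Si2-F9 has made 52% of its change in bond order at the transition state, Si2-C6 has made 38% of its change in bond order and C8-F9 has made 62% of its change in bond order. On the two breaking bonds, C8-F9 is further along than Si2-C6 at the transition state. For the overall course, the path has a single stage. On average the three forming and breaking bonds stand at 50% of their change in bond order at the transition state. Concerning where the saddle point lies along the path, the blind forecast that the transition state would be central holds: the transition state is central.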